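Two bonds have to be made in `CC(=O)[C:9]#[N+:2][N-:1]C.CN(C)C(=O)[C:8]#[CH:5]>>CC(=O)[c:9]1[n:2][n:1](C)[c:8](C(=O)N(C)C)[cH:5]1`: C9-C5 and N1-C8. Nothing has to break outright. C9-N2 is drawn as a triple bond on the left, and so is C5-C8. Both stay on as bonds of the new ring. C9 carries the acetyl group. N1 carries the methyl group. C8 carries the dimethylamide group, and C5 keeps its hydrogen. The product holds a five-membered ring with two adjacent nitrogens.

The step drawn here, read from left to right, is a 1,3-dipolar cycloaddition of a nitrile imine to an alkyne.

So I have the structures. Now the questions. How high is the barrier of this step? Which number do I mean when I say "the barrier"? What becomes of it when I change the kind of energy, and what when I change the standard state?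

I fix my convention before anything else: unless something else is named, an energy here is an electronic energy at ωB97M-V/def2-TZVP on geometries from B3LYP-D3(BJ)/def2-SVP in the gas phase and a barrier is counted from the separated molecules. The bare climb comes to a 2.1 kcal/mol barrier above the separated molecules, in electronic energy at ωB97M-V/def2-TZVP//B3LYP-D3(BJ)/def2-SVP in the gas phase. That is my starting number.

Does zero-point energy move it? I add that term and write down a 2.8 kcal/mol barrier above the separated molecules, in electronic energy with zero-point energy at ωB97M-V/def2-TZVP//B3LYP-D3(BJ)/def2-SVP in the gas phase. The barrier, counted from the separated molecules, moves by 0.7 kcal/mol when electronic energy with zero-point energy takes the place of electronic energy at B3LYP-D3(BJ)/def2-SVP in the gas phase: the two values count as about the same.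

On to enthalpy. The enthalpy of activation is the heat content of the saddle point minus that of the separated molecules, with zero-point and thermal motion counted in. For this step I note a 2.5 kcal/mol barrier above the separated molecules, in enthalpy at ωB97M-V/def2-TZVP//B3LYP-D3(BJ)/def2-SVP in the gas phase. The barrier, counted from the separated molecules, moves by 0.4 kcal/mol when enthalpy takes the place of electronic energy at B3LYP-D3(BJ)/def2-SVP in the gas phase: the two values count as about the same.

Now I commit to free energy. The step carries a 15.7 kcal/mol barrier above the separated molecules, in free energy (harmonic, 1 atm) at ωB97M-V/def2-TZVP//B3LYP-D3(BJ)/def2-SVP in the gas phase. The barrier, counted from the separated molecules, rises by 13.6 kcal/mol when free energy (harmonic, 1 atm) takes the place of electronic energy at B3LYP-D3(BJ)/def2-SVP in the gas phase.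

What about the treatment of the low modes? I swap it and get a 16.5 kcal/mol barrier above the separated molecules, in free energy (low modes after Grimme, 1 atm) at ωB97M-V/def2-TZVP//B3LYP-D3(BJ)/def2-SVP in the gas phase. The barrier, counted from the separated molecules, rises by 14.4 kcal/mol when free energy (low modes after Grimme, 1 atm) takes the place of electronic energy at B3LYP-D3(BJ)/def2-SVP in the gas phase.

The standard state is the last switch. With harmonic modes I reach a 13.8 kcal/mol barrier above the separated molecules, in free energy (harmonic, 1 M) at ωB97M-V/def2-TZVP//B3LYP-D3(BJ)/def2-SVP in the gas phase. The barrier, counted from the separated molecules, rises by 11.7 kcal/mol when free energy (harmonic, 1 M) takes the place of electronic energy at B3LYP-D3(BJ)/def2-SVP in the gas phase. With the low modes treated, the same switch brings a 14.6 kcal/mol barrier above the separated molecules, in free energy (low modes after Grimme, 1 M) at ωB97M-V/def2-TZVP//B3LYP-D3(BJ)/def2-SVP in the gas phase. The barrier, counted from the separated molecules, rises by 12.5 kcal/mol when free energy (low modes after Grimme, 1 M) takes the place of electronic energy at B3LYP-D3(BJ)/def2-SVP in the gas phase.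

Where does the step lead? The step ends with a -104.0 kcal/mol reaction energy between the minima at the two ends of the path, in electronic energy at B3LYP-D3(BJ)/def2-SVP in the gas phase. The path shows a -108.3 kcal/mol reaction energy between the minima at the two ends of the path, in electronic energy at ωB97M-V/def2-TZVP//B3LYP-D3(BJ)/def2-SVP in the gas phase.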